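Start at the reactant end of the path, with no bond changed yet and one molecule in view, an acyl azide. The whole reaction as drawn: `CC(C)CC[CH2:2][C:9](=O)[N:8]=[N+:1]=[N-:5]>>CC(C)CC[CH2:2][N:8]=[C:9]=O.[N:1]#[N:5]`. The step drawn here, read from left to right, is a Curtius rearrangement.

Go through the reactant atom by atom. C9 is the carbonyl carbon: it carries its oxygen through a double bond, the methylene carbon C2 on one side and the nitrogen N8 on the other. N8 has just two neighbours, C9 and N1. N1 bears the formal plus charge and is double-bonded to both N8 and N5, and the terminal N5 bears the formal minus charge. C2 carries two hydrogens and the alkyl chain: from C2 run two further methylene groups, then a carbon with two methyl groups on it, the third carbon out from C2. The molecule has no ring, and the chain holds only carbon and hydrogen.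

The product side has two molecules, the isocyanate `CC(C)CC[CH2:2][N:8]=[C:9]=O` and dinitrogen, `[N:1]#[N:5]`. Comparing the two sides atom by atom, one bond forms and two break. C2-N8 forms: this new bond ties the chain carbon to the nitrogen. C2-C9 breaks, and the chain leaves the carbonyl carbon. N8-N1 breaks, and N1 and N5 leave as dinitrogen. Two further bonds stay in place and change order. C9-N8 rises to a double bond. N1-N5, double in the reactant, is triple in the dinitrogen.

Now read the products the same way. N8 ends with C2 and C9 as its neighbours, so the nitrogen that began next to N1 now sits on the chain. C9 ends with two double bonds, one to its oxygen and one to N8, and it carries no carbon at all. The chain comes through untouched, with its branch still the third carbon out from C2. The formal charges on N1 and N5 are gone, and neither product as drawn carries any.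

How far a bond has come means the share that it has made of its change in Wiberg bond order between the path's two ends; energies are electronic, at B3LYP-D3(BJ)/def2-SVP, in the gas phase, counted from the minimum at the reactant end of the path. This step's barrier is 35.7 kcal/mol and its reaction energy -46.4 kcal/mol. At the saddle point C2-N8 measures 2.19 Å (bond order 0.16), C2-C9 measures 1.60 Å (bond order 0.78) and N8-N1 measures 1.81 Å (bond order 0.47). 35%: so far, on the mean, the three forming and breaking bonds have come at the saddle point; over 165 steps of the class, computed alike, the median is 35%, and the middle eight tenths run from 33% to 36%: this step lies at that median. Of these steps the half with a reaction energy of -47.7 kcal/mol or under has its saddle points at a median of 35%, the other half at 35%: in this class the two halves do not part clearly; this step is of the less downhill half. Beside two other classes computed alike, from the most downhill on, each with its median reaction energy and the median of how far the bonds have come at its saddle points: this step's own class, 165 steps: -47.7 kcal/mol, 35%; 90 steps of the kind a [3,3]-sigmatropic rearrangement of an allylic imidate to an amide (the Overman type): -19.1 kcal/mol, 45%; 210 steps of the kind a Diels-Alder reaction of an azine with an alkene: -7.0 kcal/mol, 42%. With the geometries unchanged, a better level, ωB97M-V/def2-TZVP, gives this step a barrier of 27.2 kcal/mol and a reaction energy of -53.7 kcal/mol. At ωB97M-V/def2-TZVP the median reaction energy for this step's class would be about -56 kcal/mol in place of -47.7 kcal/mol. At ωB97M-V/def2-TZVP the median reaction energy for the Diels-Alder reaction of an azine with an alkene would be about -13 kcal/mol in place of -7.0 kcal/mol.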